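Question: for the step `C=[N:2][C:6](=C)[N:8]=[C:4](N)N>>C=[N:2][C:4](N)(N)[N:8]=[C:6]=C`, how high is the barrier at each of the levels applied to the same set of optimised structures, and what does each of them give for the reaction energy?

The bonds change within a ring of four atoms at the saddle point: N2, C6, N8 and C4. In the reactant `C=[N:2][C:6](=C)[N:8]=[C:4](N)N`, C6 carries a terminal methylene group and is bonded to two nitrogen atoms, N2 and N8. N2 belongs to a methylene imine unit. N8 is doubly bonded to C4, the carbon that bears the two amino groups. In the product `C=[N:2][C:4](N)(N)[N:8]=[C:6]=C`, N2 sits on C4. The imine nitrogen therefore moves from one carbon to the other across N8. The bond C4-N2 forms and the bond C6-N2 breaks. In the drawn structures, C4-N8 drops to a single bond and C6-N8 rises to a double bond. C4 ends with four single bonds, all of them to nitrogen, and C6 ends with two double bonds, one to N8 and one to its methylene group.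

The saddle point and the minima on both sides of it were optimised at B3LYP-D3(BJ)/def2-SVP in the gas phase; each further level is a single point on those structures. Before any energy is quoted, the convention: energies are given in electronic energy at B3LYP-D3(BJ)/def2-SVP in the gas phase, unless something else is named, and a barrier is counted from the minimum at the reactant end of the path.

How high is the climb to the four-membered arrangement at the geometry's own level? The calculation finds a 70.0 kcal/mol barrier in electronic energy above the minimum at the reactant end of the path at B3LYP-D3(BJ)/def2-SVP in the gas phase. Where does the product minimum lie? The same structures yield a reaction energy in electronic energy between the minima at the two ends of the path at B3LYP-D3(BJ)/def2-SVP in the gas phase that comes to 30.6 kcal/mol.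

What does the second level give? For the same migration of N2 there is a 69.1 kcal/mol barrier in electronic energy above the minimum at the reactant end of the path at M06-2X/def2-TZVP//B3LYP-D3(BJ)/def2-SVP in the gas phase. Set against the geometry's own level, in electronic energy in the gas phase, the change from B3LYP-D3(BJ)/def2-SVP to M06-2X/def2-TZVP//B3LYP-D3(BJ)/def2-SVP moves the barrier, counted from the minimum at the reactant end of the path, by 0.8 kcal/mol, which counts as about the same. Between the two ends of the path, this level has a reaction energy in electronic energy between the minima at the two ends of the path at M06-2X/def2-TZVP//B3LYP-D3(BJ)/def2-SVP in the gas phase that comes to 26.2 kcal/mol.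

What does the third level give? The single points lead to a 67.1 kcal/mol barrier in electronic energy above the minimum at the reactant end of the path at ωB97M-V/def2-TZVP//B3LYP-D3(BJ)/def2-SVP in the gas phase. For the two end points they come with a reaction energy in electronic energy between the minima at the two ends of the path at ωB97M-V/def2-TZVP//B3LYP-D3(BJ)/def2-SVP in the gas phase that comes to 25.6 kcal/mol. As for the shift of the barrier, in electronic energy in the gas phase, the change from B3LYP-D3(BJ)/def2-SVP to ωB97M-V/def2-TZVP//B3LYP-D3(BJ)/def2-SVP lowers the barrier, counted from the minimum at the reactant end of the path, by 2.8 kcal/mol.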